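The groups at the reacting atoms can be read from the drawing: `C1CC[CH:4]=[N+:7]([O-:1])C1.CC[C:5]#[C:8]C>>CC[C:5]1=[C:8](C)[C@@H:4]2CCCC[N:7]2[O:1]1`. As drawn, from left to right, this step is a 1,3-dipolar cycloaddition of a nitrone to an alkyne. The nitrone `[O-:1][N+:7]1=[CH:4]CCCC1` is a six-membered ring of N7 and five carbons, in which C4 carries one hydrogen and is double-bonded to N7. A ring methylene is the other neighbour of C4, and a second ring methylene stands on N7. O1 is attached to N7, with a formal positive charge on N7 and a formal negative charge on O1. The alkyne `C[C:8]#[C:5]CC` has two different ends: C5 carries an ethyl group and C8 a methyl group. Two bonds form, C4-C8 and O1-C5. C4-N7 drops to a single bond, and the triple bond C8-C5 becomes a double bond. In the product `CC[C:5]1=[C:8](C)[C@@H:4]2CCCC[N:7]2[O:1]1`, a five-membered ring of O1, N7, C4, C8 and C5 shares C4-N7 with the six-membered ring. The ethyl group stands on C5, next to O1, and the methyl group on C8, next to C4. C4 is drawn as a stereocentre bearing one hydrogen. Barriers are told in electronic energy, at B3LYP-D3(BJ)/def2-SVP; every barrier is taken from the separated molecules; a solvent model enters by single points alone, on the geometries optimised in the gas phase. This step has a barrier of 7.2 kcal/mol in the gas phase and one of 11.3 kcal/mol in a conductor-like polarizable continuum model of acetonitrile, a shift of +4.1 kcal/mol with the change of medium. Among the steps counted for the class, 473 in all, the shifts centre on a median of +3.8 kcal/mol, with eight of ten inside +2.3 kcal/mol to +5.1 kcal/mol; this step belongs to those counted and lies within that span. With a further step of the class in view, add 3.8 kcal/mol to its barrier in the gas phase to estimate the one in the conductor-like model of acetonitrile; that estimate has a margin of 1.5 kcal/mol, the farthest that the span runs from its median; such a margin leaves the continuum model's own error aside. Carried out on this step, the rule gives 7.2 kcal/mol plus 3.8 kcal/mol, that is 11.0 kcal/mol; computed in the conductor-like model of acetonitrile, the barrier is 11.3 kcal/mol; the gap, 0.3 kcal/mol, lies inside the margin; the barrier in the gas phase, left as it is, lies 4.1 kcal/mol from the value computed in the conductor-like model of acetonitrile.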